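Question: how does carbon monoxide insert into the bond between the imine carbon and the cyano carbon of `[H]/N=C(\C#N)CN`, what does the transition state look like, and how high is the barrier?

On seeing the structures, the forecaster thought of a formal insertion with no metal and no catalyst to help. The forecaster pictured a three-centre rearrangement in which the lone pair on the carbon of carbon monoxide would attack one carbon while the other carbon would migrate onto it. The forecaster reasoned that an unassisted insertion of this kind should cost a great deal of energy, since a strong sigma bond would have to be given up before the new bonds could repay anything. It reasoned that carbon monoxide would be a weak nucleophile and a weak electrophile alike. The forecaster judged the imine carbon to be the natural point of attack, and it thought the cyano group would migrate well because its carbon could carry some negative charge on the way. The new bond to the imine carbon was therefore expected to be the tighter of the two at the saddle point, and the bond to the migrating cyano carbon was expected to be the more stretched one. The forecaster argued that bond making and bond breaking would both have gone some way by then, so the transition state should lie in the middle of the path.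

Now the structures as drawn, and then the calculation. The reaction is `[C-:2]#[O+:1].[H]/N=[C:3](/CN)[C:4]#N>>[H]/N=[C:3](/CN)[C:2](=[O:1])[C:4]#N`. To fix the names, partner A is `[C-:2]#[O+:1]`, which bears O1 and C2, and partner B is `[H]/N=[C:3](\[C:4]#N)CN`, which bears C3 and C4. The bond C2-C3 forms, C2-C4 forms, and C3-C4 breaks. The product is `[H]/N=[C:3](/CN)[C:2](=[O:1])[C:4]#N`, in which C2 stands between C3 and C4 as a carbonyl carbon. The reacting carbons C2, C3 and C4 make up a ring of three atoms at the saddle point.

Geometry comes next. The optimised saddle point has C2-C3 at 1.52 Å at the transition state, and the same bond is found as C2-C3 at 1.52 Å at the product end of the path. On this distance, the blind forecast of 1.78 Å for C2-C3 at the transition state is 0.26 Å longer than the calculated value. The second new contact appears as C2-C4 at 2.21 Å, against C2-C4 at 1.48 Å at the product end of the path. The blind forecast of 2.05 Å for C2-C4 at the transition state is 0.16 Å shorter than the calculated value. The bond being given up is found as C3-C4 at 1.91 Å, where it began as C3-C4 at 1.46 Å at the reactant end of the path.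

How far has each bond come? For the terms used, the bond orders are of Wiberg's kind, in the IAO basis and the charges are IAO charges, at B3LYP-D3(BJ)/def2-SVP. In that measure C2-C3 has made 95% of its change in bond order at the transition state, while C2-C4 has made 21% of its change in bond order. For the third bond, C3-C4 has made 59% of its change in bond order. Over the whole set, on average the three forming and breaking bonds stand at 59% of their change in bond order. Regarding the place of the saddle point on the path, the blind forecast that the transition state would be central holds: the transition state is central.

What remains is the height of the saddle point. As a convention, barriers are counted from the separated molecules; unless something else is named they are given in electronic energy, in the gas phase, at M06-2X/def2-TZVP//B3LYP-D3(BJ)/def2-SVP. The price of reshaping the molecules can be split between them: the electronic distortion energy of partner B at B3LYP-D3(BJ)/def2-SVP in the gas phase, 55.0 kcal/mol, is larger than that of partner A, 0.1 kcal/mol. Beside this stands an electronic interaction energy of 12.8 kcal/mol between the two distorted partners at the transition state at B3LYP-D3(BJ)/def2-SVP in the gas phase. On the optimisation level itself the computation yields a barrier of 68.0 kcal/mol in electronic energy above the separated molecules at B3LYP-D3(BJ)/def2-SVP in the gas phase. A second functional returns a barrier of 74.8 kcal/mol in electronic energy above the separated molecules at ωB97M-V/def2-TZVP//B3LYP-D3(BJ)/def2-SVP in the gas phase. The reference value for this answer is a barrier of 74.1 kcal/mol in electronic energy above the separated molecules at M06-2X/def2-TZVP//B3LYP-D3(BJ)/def2-SVP in the gas phase. Set against that number, the blind forecast of 58.0 kcal/mol for the barrier in electronic energy above the separated molecules at M06-2X/def2-TZVP//B3LYP-D3(BJ)/def2-SVP in the gas phase lies 16.1 kcal/mol under the calculated value.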